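`COC/[C:1](=[N:5]\C)[C:4](C)=[N+:8]=[N-:2]>>COC[c:1]1[n:5](C)[n:2][n:8][c:4]1C`

`C[Si](C)(C)C/[C:1](=[N:5]\C)[C:4](C)=[N+:8]=[N-:2]>>C[Si](C)(C)C[c:1]1[n:5](C)[n:2][n:8][c:4]1C`

The two reactions drawn here belong to one class: read from left to right, each is a ring closure of an alpha-diazoimine to a 1,2,3-triazole.

Both reactions share the same core. C4 carries a methyl group and the diazo unit, with N8 bonded to C4 and N2 at the end of the chain. C4 is also joined to C1, and C1 is joined by a double bond to N5, which carries a methyl group. Each starting molecule is an open chain with a diazo group at one end and an imine at the other. In the methoxymethyl member and the (trimethylsilyl)methyl member alike, N5 bonds to N2. That one new bond, N5-N2, closes a five-membered ring of C1, N5, N2, N8 and C4, and no bond breaks as drawn. C1-C4, drawn single in the open chain, gains double-bond character in the ring. The one group that changes stands on C1: methoxymethyl in one member, (trimethylsilyl)methyl in the other. In both, a methylene carbon joins it to C1, and that methylene carries a methoxy oxygen in one case and a silicon with three methyl groups in the other. C1 neither gains nor loses a neighbour, and it sits right next to N5, one end of the new bond. The products are triazoles with methyl groups on N5 and C4 and the changed group on C1.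

Two barriers that lie 1.0 kcal/mol or less apart count as too close to call; a barrier means, for both members, the height above the reactant at its lowest located minimum; the geometries come from B3LYP-D3(BJ)/def2-SVP for both levels; the numbers compared are electronic energies in the gas phase. At B3LYP-D3(BJ)/def2-SVP, the methoxymethyl member has a barrier of 7.2 kcal/mol and the (trimethylsilyl)methyl member one of 8.6 kcal/mol, a gap of 1.4 kcal/mol with the methoxymethyl member as the lower. At B3LYP-D3(BJ)/def2-TZVP the barrier is 8.1 kcal/mol for the methoxymethyl member and 9.1 kcal/mol for the (trimethylsilyl)methyl member; the gap, 1.0 kcal/mol, is too close to call. Between B3LYP-D3(BJ)/def2-SVP and B3LYP-D3(BJ)/def2-TZVP the two barriers move by +0.9 kcal/mol (the methoxymethyl member) and +0.5 kcal/mol (the (trimethylsilyl)methyl member); the gap between the two, counted as the (trimethylsilyl)methyl member's barrier less the methoxymethyl member's, changes from +1.4 kcal/mol to +1.0 kcal/mol, by 0.4 kcal/mol. For the 31 pairs counted in this class, which 31 reactions make up, 1.2 kcal/mol is the median size of a barrier's move and 0.2 kcal/mol that of a gap's; eight of ten gaps move by 0.7 kcal/mol or less; the order that is called at B3LYP-D3(BJ)/def2-SVP, in 18 pairs, stands at B3LYP-D3(BJ)/def2-TZVP in 15, is turned round in none and is too close to call in 3; this pair is one of those counted. As for a further pair of this class, the gap at B3LYP-D3(BJ)/def2-TZVP is usually found within 0.7 kcal/mol of the gap at B3LYP-D3(BJ)/def2-SVP; against a gap's 0.2 kcal/mol, a barrier's own median move is 1.2 kcal/mol: twice as much or more; what is counted is how the change of level carries through a pair, not the error of either level. The gap of this pair moves by 0.4 kcal/mol, which lies within the 0.7 kcal/mol of eight in ten; the order of the two is called at B3LYP-D3(BJ)/def2-SVP and too close to call at B3LYP-D3(BJ)/def2-TZVP.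

How often such an estimate holds was counted on some computed cases of the class; for further cases it may hold less often.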